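The reactant is `[H]/N=C(\C)[N:4](C)[O:5][CH3:9]`. N4 carries three groups: a methyl group, the amidine carbon with its imine nitrogen and methyl group, and the oxygen O5. O5 in turn carries the methyl carbon C9. The product is `[H]/N=C(\C)[N+:4](C)([O-:5])[CH3:9]`, where N4 has four substituents and a formal positive charge, and O5 is bonded to N4 alone and has a formal negative charge.

What must happen to get from one drawing to the other? C9-O5 breaks and C9-N4 forms. N4 and O5 stay bonded throughout, so the methyl group moves from one atom to its direct neighbour.

How many stages would such a shift take? The forecaster reasoned that the methyl group could not leave as a stable fragment on a closed-shell surface, so it expected a single saddle with no intermediate.

Where would the saddle sit, and in what sequence would the bonds change? The forecaster thought that the step would cost energy overall, and it reasoned that the transition state should therefore look like the product. It expected C9-O5 to be stretched and broken before C9-N4 came to bonding distance.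

How high would the barrier be? The forecaster argued that the conjugation of N4 with the amidine double bond would be lost on the way to a quaternary nitrogen. It reasoned that both formal charges would stay localised and that a bridging methyl group would have nothing to stabilise it. The forecaster assumed a cost for the opposite rearrangement and expected the energy of reaction to come on top of it.

Now to the calculation, with two conventions set down. For energies, what follows is electronic energy at B3LYP-D3(BJ)/def2-SVP in the gas phase wherever nothing else is named, with each barrier counted from the minimum at the reactant end of the path. For the bonds, by bond order is meant the Wiberg bond order in the IAO basis, by charge the IAO charge.

The place to look is the triangle of C9, N4 and O5, at the opening of the stretch in which the bond orders move. There, at 1% of the stretch of the path in which the bonds change the electronic energy at B3LYP-D3(BJ)/def2-SVP in the gas phase is 38.5 kcal/mol above the minimum at the reactant end of the path, with C9-N4 at 2.01 Å (bond order 0.03), C9-O5 at 1.62 Å (0.90).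

Next comes the top of the path. The climb comes out as a 76.7 kcal/mol barrier in electronic energy above the minimum at the reactant end of the path at B3LYP-D3(BJ)/def2-SVP in the gas phase. A single-point energy on the same geometries yields a 75.3 kcal/mol barrier in electronic energy above the minimum at the reactant end of the path at ωB97M-V/def2-TZVP//B3LYP-D3(BJ)/def2-SVP in the gas phase. On the height, the blind forecast of 58.0 kcal/mol for the barrier in electronic energy above the minimum at the reactant end of the path at B3LYP-D3(BJ)/def2-SVP in the gas phase lies 18.7 kcal/mol under the calculated value.

Where along the stretch does this top lie? In the computed path, the transition state lies at 64% of the stretch of the path in which the bonds change. The blind forecast that the transition state would be late does not hold: judged by how far the bond changes have come, the transition state is central.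

Beyond the top, the same two distances from C9 are what to watch. Here at 72% of the stretch of the path in which the bonds change the electronic energy at B3LYP-D3(BJ)/def2-SVP in the gas phase is 75.7 kcal/mol above the minimum at the reactant end of the path, with C9-N4 at 1.76 Å (bond order 0.60), C9-O5 at 1.90 Å (0.30).

Now the sequence of the two bonds. In the computed bond orders, C9-O5 reaches half of its change at 55% of the stretch of the path in which the bonds change, and C9-N4 reaches half of its change at 61% of that stretch. The blind forecast that C9-O5 would change before C9-N4 along the path has the numbers leaning in its favour: they put C9-O5 ahead, though not by enough on every measure for a firm call.

There remains the shape of the path as a whole: the forecast that the path would run in one stage holds: the path runs in one stage.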